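`C1CC1[N+:3](=[CH2:7])[O-:1].FC(F)(F)[C:8]#[CH:4]`

C7-C8 and O1-C4 are the two bonds to make in `C1CC1[N+:3](=[CH2:7])[O-:1].FC(F)(F)[C:8]#[CH:4]>>FC(F)(F)[C:8]1=[CH:4][O:1][N:3](C2CC2)[CH2:7]1`. The step drawn here, read from left to right, is a 1,3-dipolar cycloaddition of a nitrone to an alkyne.

Every atom of both molecules ends up in the product, with nothing lost along the way. The other changes are changes of bond order, on bonds that stay in place.

The nitrone, `[CH2:7]=[N+:3]([O-:1])C1CC1`, is a small molecule. Its nitrogen, N3, carries the formal positive charge and three connections: a double bond to the methylene end C7, a single bond to O1, and a cyclopropyl group. O1 is bonded to N3 alone and carries the formal negative charge. C7 bears two hydrogens. The two reacting ends of the nitrone are therefore C7 and O1, with N3 between them.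

The alkyne, `[CH:4]#[C:8]C(F)(F)F`, is a terminal one. C4 bears a hydrogen, C8 bears the trifluoromethyl group, and a triple bond joins the two carbons. As drawn, C7 joins C8, the carbon with the trifluoromethyl group, and O1 joins C4, the carbon with the hydrogen. In the same step, C7-N3 drops to a single bond and C8-C4 drops to a double bond.

The product has one new ring, five-membered, made of O1, N3, C7, C8 and C4, and the formal charges are gone. N3 is now a neutral ring nitrogen bearing the cyclopropyl group, C7 is a ring methylene between N3 and C8, O1 links N3 to C4, and the double bond C8-C4 carries the trifluoromethyl group at C8 and the hydrogen at C4.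

Electronic energies in the gas phase, barriers from the separated molecules; both levels on geometries from B3LYP-D3(BJ)/def2-SVP. +4.4 kcal/mol: by so much this step's barrier moves from B3LYP-D3(BJ)/def2-SVP, 2.8 kcal/mol, to B3LYP-D3(BJ)/def2-TZVP, 7.2 kcal/mol. Eight of ten of the 194 steps of its class computed alike show a move between +3.8 kcal/mol and +5.4 kcal/mol, with a median of +4.6 kcal/mol: this step lies inside that span. Add the class's median to a barrier at B3LYP-D3(BJ)/def2-SVP: in eight of ten or more of these steps the sum lay within 0.8 kcal/mol of the barrier at B3LYP-D3(BJ)/def2-TZVP; on a next step of the class allow for as much. For this step the sum is 7.4 kcal/mol and the barrier at B3LYP-D3(BJ)/def2-TZVP 7.2 kcal/mol: 0.2 kcal/mol apart, within the allowance.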